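`Fc1ccccc1[C:6]#[N+:4][N-:2][C:9](C(F)(F)F)=[CH2:1]`

The one bond that has to be made is C6-C1, and the step is drawn as `Fc1ccccc1[C:6]#[N+:4][N-:2][C:9](C(F)(F)F)=[CH2:1]>>Fc1ccccc1[C:6]1=[N:4][N:2]=[C:9](C(F)(F)F)[CH2:1]1`. As drawn, from left to right, this step is a 1,5-electrocyclisation of an N-vinyl nitrile imine. No bond has to be broken: every other change in the drawing is a change of order between atoms that stay joined. C9-C1 drops to a single bond and N2-C9 rises to a double bond. C6-N4, drawn triple in the reactant, is drawn double in the product.

In the reactant, C6 carries the fluorophenyl group and N4 bears a formal positive charge, and N2 bears a formal negative charge. N4 lies between C6 and N2, and N2 lies between N4 and C9. C9 carries the trifluoromethyl group, and C1 is the methylene end joined to it. As drawn, the fluorophenyl group and the trifluoromethyl group stay as they are. The product carries no formal charges. C6 and C1 are the two ends of a chain of atoms, so a ring closes. The product has a five-membered ring. In that ring, C1 is the methylene carbon between C6 and C9.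

What the drawing leaves open is the energy along the path between these two structures, and the place of the transition state on it. Throughout, energies are given in electronic energy at B3LYP-D3(BJ)/def2-SVP in the gas phase and a barrier is counted from the minimum at the reactant end of the path, unless something else is named. Likewise, the bond orders are of Wiberg's kind, in the IAO basis and the charges are IAO charges.

The bond to watch is C6-C1, the one that has to be made. The point at 24% of the stretch of the path in which the bonds change has an electronic energy at B3LYP-D3(BJ)/def2-SVP in the gas phase of 20.0 kcal/mol above the minimum at the reactant end of the path, with 2.47 Å for C6-C1 (bond order 0.24). Where does the transition state lie? The transition state comes at 33% of the stretch of the path in which the bonds change. What distance does C6-C1 show there? The point at 33% of the stretch of the path in which the bonds change has an electronic energy at B3LYP-D3(BJ)/def2-SVP in the gas phase of 20.7 kcal/mol above the minimum at the reactant end of the path, with 2.37 Å for C6-C1 (bond order 0.34). How high is that saddle point? The calculation gives a 20.7 kcal/mol barrier above the minimum at the reactant end of the path, in electronic energy at B3LYP-D3(BJ)/def2-SVP in the gas phase. Beside it stands a 16.6 kcal/mol barrier above the minimum at the reactant end of the path, in electronic energy at ωB97M-V/def2-TZVP//B3LYP-D3(BJ)/def2-SVP in the gas phase. How far has the bond change come at the transition state? Judged by how far the bond change has come at the transition state, 28% (under 40% early, over 60% late), the transition state is early; the per cent of the stretch says where it lies on the way, which is another measure. Along the path the bonds change in one stage. At what point of the stretch has C6-C1 reached the middle of its change? C6-C1 is half changed at 49% of the stretch of the path in which the bonds change.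

The bond to look at next is again C6-C1. The point at 75% of the stretch of the path in which the bonds change has an electronic energy at B3LYP-D3(BJ)/def2-SVP in the gas phase of 0.2 kcal/mol above the minimum at the reactant end of the path, with 1.91 Å for C6-C1 (bond order 0.82). The point at 75% of that stretch is not the path's end: its energy stands 37.5 kcal/mol above the minimum at the product end of the path. The step has a reaction energy that comes to -37.3 kcal/mol between the minima at the two ends of the path, in electronic energy at B3LYP-D3(BJ)/def2-SVP in the gas phase. On the same geometries the more reliable ωB97M-V/def2-TZVP gives this step a reaction energy of -48.5 kcal/mol.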